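`O=[c:5]1[o:1][n:6][c:2](-[c:7]2ccc(C(F)(F)F)o2)[o:4]1>>O=[C:5]=[O:1].FC(F)(F)c1cc[c:7]([N:6]=[C:2]=[O:4])o1`

`O=[c:5]1[o:1][n:6][c:2](-[c:7]2ccc(Cl)o2)[o:4]1>>O=[C:5]=[O:1].Clc1cc[c:7]([N:6]=[C:2]=[O:4])o1`

As drawn, from left to right, either reaction is a loss of carbon dioxide from a dioxazolone to an isocyanate (the Lossen type).

The single change between the two structures: the trifluoromethyl member has a trifluoromethyl group where the chloro member has a chlorine atom, on the same furan carbon. Everything else in the drawings is identical, so the atom labels carry over and I can treat both reactions at once. Each starting molecule is a five-membered dioxazolone ring tied by one bond to a furan ring. Round the dioxazolone the atoms run C5, O1, N6, C2, O4 and back to C5. C5 is the carbonyl carbon, N6 is the ring nitrogen, and C2 carries the furan through C7. In both reactions C7-N6 forms, and three bonds break: C7-C2, N6-O1 and C5-O4. As drawn, C2-O4 rises to a double bond, and O1-C5 rises to a double bond as well. C7, the furan carbon that gains one bond and loses another, lies on one side of the furan oxygen; the carbon bearing the changed group lies on the other side. The changed group stands on no reacting atom and next to none: it is further off, across the furan oxygen from C7. The products are carbon dioxide, made of C5, O1 and the carbonyl oxygen, and a furyl isocyanate, with the chain N6, C2, O4 on C7 and the changed group in its old place on the ring.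

The energies in both media rest on the geometries optimised in the gas phase; the kind of energy and the level stay the same throughout: electronic energy, at B3LYP-D3(BJ)/def2-SVP; the two barriers have one kind of zero: the reactant at its lowest located minimum; two barriers that lie 1.0 kcal/mol or less apart count as too close to call.

In the gas phase the barrier is 40.8 kcal/mol for the trifluoromethyl member and 39.9 kcal/mol for the chloro member; with 0.9 kcal/mol between the two, the barriers are too close to call.

The trifluoromethyl member's barrier stands at 41.3 kcal/mol and the chloro member's at 39.6 kcal/mol in a conductor-like polarizable continuum model of acetonitrile; the gap is 1.7 kcal/mol, and the lower barrier is the chloro member's.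

The barriers move by +0.5 kcal/mol for the trifluoromethyl member and by -0.3 kcal/mol for the chloro member between the gas phase and the conductor-like model of acetonitrile; taken as the chloro member's barrier less the trifluoromethyl member's, the gap is -0.9 kcal/mol in the gas phase and -1.7 kcal/mol in the conductor-like model of acetonitrile, a move of 0.8 kcal/mol.

For the 269 pairs counted in this class, which 190 reactions make up, 0.7 kcal/mol is the median size of a barrier's move and 0.4 kcal/mol that of a gap's; eight of ten gaps move by 0.9 kcal/mol or less; of the 63 pairs whose gap is called in the gas phase, the order is kept in the conductor-like model of acetonitrile by 51, turned round by none and too close to call for 12; this pair is one of those counted.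

Should a further pair of this class come up, the estimate of the gap in the conductor-like model of acetonitrile is the gap in the gas phase, to within 0.9 kcal/mol in eight cases of ten; a single barrier moves further, though by less than twice as much: 0.7 kcal/mol in the median against 0.4 kcal/mol; none of these numbers says how accurate the continuum model is.

The gap of this pair moves by 0.8 kcal/mol, which lies within the 0.9 kcal/mol of eight in ten; too close to call in the gas phase, the pair's order is called in the conductor-like model of acetonitrile: the chloro member has the lower barrier.

How often such an estimate holds was counted on some computed cases of the class; for further cases it may hold less often.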